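Which bonds have to be made and broken in `ClC=[C:1]=[O:3].O=[C:2]=[CH:8]F>>O=[C:2]1[O:3]/[C:1](=C\Cl)[C@@H:8]1F`?

The step drawn here, read from left to right, is a [2+2] cycloaddition of two ketenes to a 4-alkylidene beta-lactone (the diketene type).

What are the molecules on the two sides? The left side holds chloroketene, with C1 at its centre and O3 as its oxygen, and fluoroketene, with C2 at its centre and C8 as its substituted end. The right side holds one molecule, a four-membered ring of C1, O3, C2 and C8.

Which bonds are new? C8-C1 forms between the two molecules, and so does C2-O3.

Which bonds are gone? No bond is lost outright: C8-C2 drops to a single bond, and C1-O3 drops to a single bond.

What sits at the reacting atoms? Fluorine and one hydrogen sit on C8, a stereocentre with a defined configuration in the product as drawn. C1 carries a double bond outside the ring to the chlorine-bearing carbon, and the drawing fixes the geometry of that double bond.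

The geometries, the harmonic frequencies and the energies all come from one level, B3LYP-D3(BJ)/def2-SVP in the gas phase; for both reaction energies the reactant side's energy is taken off the product side's: a difference between the separate, relaxed molecules of the two sides; throughout this class two molecules become one; each species counts as an ideal gas at 1 atm, 298.15 K.

In electronic energy the reaction energy is -43.4 kcal/mol, in free energy -26.0 kcal/mol: this step's correction comes to +17.4 kcal/mol.

+14.1 kcal/mol is the entropy term by itself: two freely moving molecules have become one, which trades translation and rotation for vibration; the rest of the correction, +3.3 kcal/mol, is zero-point energy and thermal enthalpy.

Class aside, over 22,021 computed steps in which two molecules become one, none larger than 28 non-hydrogen atoms, +18.1 kcal/mol is the median correction, and from +16.1 kcal/mol to +19.7 kcal/mol lie four in five; without a class to go by, the estimate is the electronic reaction energy plus 18.1 kcal/mol, give or take 2.0 kcal/mol. That margin comes from the classes counted, most of them cycloadditions, and does not hold for every class: many steps that join two molecules add only about 15 kcal/mol.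

In this class by itself 134 steps are counted: a median correction of +17.4 kcal/mol, with four in five from +16.9 kcal/mol to +18.1 kcal/mol; this step's own correction lies inside that range.

To estimate the reaction energy in free energy of a further step of this class, add 17.4 kcal/mol to its electronic reaction energy and allow 0.7 kcal/mol, that range's farthest reach from its median; the two margins come from how far the corrections scatter; the error of the level itself is in neither.

The coarser rule, worked on this step, gives -25.3 kcal/mol where the calculation has -26.0 kcal/mol: 0.7 kcal/mol apart, inside the coarser rule's margin of 2.0 kcal/mol.

With the class's median, -43.4 kcal/mol plus 17.4 kcal/mol, the estimate for this step, -26.0 kcal/mol, meets the computed value to the tenth; on this step the class's rule is the closer of the two.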